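In `C/[C:8](C[C:2](=O)[NH:5]N)=[N:3]/O>>C[C:8]1([N:3](O)[NH:5]N)C[C:2]1=O`, C2-C8 has to form, N5-N3 has to form and N5-C2 has to break. The steps classed with this one are steps that start from one molecule, taken from two public data sets and computed anew; they share one pattern of bonds with it: a carbon-carbon bond forms, a nitrogen-nitrogen bond forms, a carbon-nitrogen bond breaks and a carbon-nitrogen double bond becomes a single bond. The sorting looks at the changing bonds and at which of them share an atom, at nothing beyond in the molecule; the members hold up to 10 non-hydrogen atoms.

What is the reactant? It is one open chain with two functional groups, an oxime and a hydrazide. C8 is the oxime carbon: it bears a methyl group and a methylene group, and it is double-bonded to N3, which bears a hydroxy group. The methylene group links C8 to C2, the carbonyl carbon of the hydrazide. C2 bears its oxygen and N5, and N5 bears one hydrogen and a terminal amino group.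

Which atoms change partners? C2 parts from N5 and joins C8: N5-C2 breaks and C2-C8 forms. N5 takes N3 as its new neighbour, and N5-N3 forms. C8-N3 drops to a single bond. At the saddle point, C2, C8, N3 and N5 make up a ring of four atoms.

What is new in the product? It is a cyclopropanone: C2-C8 closes a ring of three carbons, with the carbonyl group at C2. C8 now bears a chain of three nitrogens, which runs from N3, with its hydroxy group, through N5 to the terminal amino group.

Gas phase, electronic energies, barriers from the minimum at the reactant end of the path; the geometries come from B3LYP-D3(BJ)/def2-SVP. 99.7 kcal/mol at B3LYP-D3(BJ)/def2-SVP, 99.8 kcal/mol at ωB97M-V/def2-TZVP: this step's barrier moves by +0.1 kcal/mol between the two. In its class, 35 steps computed alike, the same change comes to +0.2 kcal/mol in the median and to between -2.5 kcal/mol and +3.2 kcal/mol in eight of ten: this step lies inside that span. In the median the class hardly moves, by +0.2 kcal/mol: what matters is the allowance; for a next step of this class computed alike, add the class's median to its barrier at B3LYP-D3(BJ)/def2-SVP and allow 3.0 kcal/mol either way for the barrier at ωB97M-V/def2-TZVP: eight of ten or more of the counted steps lay inside. Taken as it is, this step's barrier at B3LYP-D3(BJ)/def2-SVP misses the one at ωB97M-V/def2-TZVP by 0.1 kcal/mol; the sum with the median, 99.9 kcal/mol, is 0.1 kcal/mol off, within the allowance. This step is one of the 35 steps counted.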